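Start with the drawing, `C/[C:4](O)=[C:2](/N)C[NH:9][CH:8]=O>>C[C@@:4](O)([CH:8]=O)[C@:2]1(N)C[NH:9]1`: C4 carries a methyl group and a hydroxyl group, C2 across the double bond carries an amino group and a methylene group, and that methylene group leads on to N9, which has one hydrogen and bears the formyl group through C8.

A carbon-carbon bond forms, a carbon-nitrogen bond forms, a carbon-nitrogen bond breaks and a carbon-carbon double bond becomes a single bond: this pattern the step shares with the other members of its class, steps that start from one molecule, all from two public data sets, all recomputed alike. The sorting looks at the changing bonds and at which of them share an atom, at nothing beyond in the molecule; the members hold up to 10 non-hydrogen atoms.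

The reactant is one open chain with no ring: a carbon-carbon double bond that has oxygen at one end and nitrogen at the other, and a formamide unit one methylene group away from C2. The reacting atoms are C2, C4, C8 and N9, and at the saddle point they form a ring of four atoms. N9-C8 breaks, which takes the formyl group off the nitrogen. C4-C8 forms, with C8 now an aldehyde carbon on C4. N9-C2 forms, and C4-C2 drops to a single bond. New in the product is a three-membered ring, an aziridine, made of C2, the methylene carbon and N9. C4 now bears the formyl, hydroxyl and methyl groups beside C2, C2 bears the amino group and both ring bonds, and both carbons are drawn as stereocentres.

On geometries from B3LYP-D3(BJ)/def2-SVP throughout: electronic energies in the gas phase, with barriers from the minimum at the reactant end of the path. -1.1 kcal/mol: by so much this step's barrier moves from B3LYP-D3(BJ)/def2-SVP, 57.1 kcal/mol, to ωB97M-V/def2-TZVP, 56.0 kcal/mol. The class's own record, 182 steps computed alike: a median move of -1.7 kcal/mol, eight of ten from -3.8 kcal/mol to +2.4 kcal/mol: this step lies inside that span. Here the allowance outweighs the class's median move, -1.7 kcal/mol; the barrier at ωB97M-V/def2-TZVP of a next step computed alike is estimated by its barrier at B3LYP-D3(BJ)/def2-SVP with the class's median added, give or take 4.1 kcal/mol: in the class itself that held for eight of ten or more of the steps. With nothing added this step's barriers at B3LYP-D3(BJ)/def2-SVP and at ωB97M-V/def2-TZVP lie 1.1 kcal/mol apart; with the median added the sum reads 55.4 kcal/mol and misses by 0.6 kcal/mol: within the allowance. This step is itself among the 182 steps counted.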